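Start with what you can read straight off the drawing, and keep your eye on the atoms that carry labels: `CC(C)(C)[C:5]#[CH:6].C[BH:3]C>>CC(C)(C)[C:5](=[CH2:6])[B:3](C)C`. What sits on C5? A tert-butyl group: one quaternary carbon bearing three methyl groups, joined directly to C5. Beyond that group, C5 has only its partner C6. What sits on C6? One hydrogen and nothing else, so this is the open end of a terminal alkyne. Now the other molecule, `C[BH:3]C`. Its boron, B3, bears two methyl groups and one hydrogen, H3, and those are its three neighbours. At the reacting atoms, then, you have a carbon with a tert-butyl group, a carbon with a hydrogen, a boron with two methyl groups, and the hydrogen H3 on that boron.

As drawn, from left to right, this step is a hydroboration of an alkyne by a free monomeric borane, boron and hydrogen adding to one side over four centres.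

Go through the bonds one at a time. Which atoms get joined? C5 and B3: the bond C5-B3 forms, and boron ends up on the carbon that bears the tert-butyl group. What about C6? The bond C6-H3 forms, and H3 ends up on the open end of the alkyne. Which bond goes? B3-H3 breaks. That makes two bonds formed and one broken. The link between C5 and C6 is drawn triple on the left and double on the right.

What do you have in the product, `[CH2:6]=[C:5]([B:3](C)C)C(C)(C)C`? Read it outward from C5. This carbon holds three neighbours: the tert-butyl group, B3 with its two methyl groups, and C6, joined to it by the double bond. C6 is a methylene end, where H3 stands beside the hydrogen that was already there. B3 again has three neighbours: its two methyl groups and C5. Look at where everything has ended up: the tert-butyl group and the boron both stand on C5, and both hydrogens stand on C6. Every bond of the methyl groups, on boron and in the tert-butyl group, is drawn alike on both sides.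

At B3LYP-D3(BJ)/def2-SVP in the gas phase: electronic energies, counted from the complex of the two partners; a bond's progress is the share made of its change in Wiberg bond order between the path's two ends.

This step's barrier is 6.9 kcal/mol and its reaction energy -42.8 kcal/mol.

The saddle point in numbers: C5-B3 1.92 Å (bond order 0.43), C6-H3 1.97 Å (bond order 0.07) and B3-H3 1.23 Å (bond order 0.83).

The 92 steps of its class, computed alike, have a median of 28% for how far the three forming and breaking bonds have come at the saddle point, and eight of ten lie between 21% and 34%; here it is 21% on the mean: this step lies at the lower edge of that span, within a point of its end.

These steps split at their median reaction energy, -48.9 kcal/mol: the more downhill half has its saddle points at a median of 26%, the other half at 29%: 3 points apart, the more downhill half the less far along, but step by step the tie is weak (a correlation of +0.27 between reaction energy and progress; under +0.50): in this class the two halves do not part clearly; this step is of the less downhill half.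

Three classes computed alike, in the order of their median reaction energies, each with that median and with the median of how far the bonds have come at its saddle points: this step's class, 92 steps: -48.9 kcal/mol, 28%; a 1,3-dipolar cycloaddition of a diazo compound to a nitrile, 61 steps: -9.4 kcal/mol, 33%; a Diels-Alder reaction of an azine with an alkene, 422 steps: -5.7 kcal/mol, 42%.

Within 7 points of the median of this step's class: there lie eight of ten or more of its steps, and so much a next step of the class has to allow for. At the more reliable ωB97M-V/def2-TZVP the median reaction energy for the Diels-Alder reaction of an azine with an alkene would be about -12 kcal/mol in place of -5.7 kcal/mol.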